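`C[N+:5]([B-:2](F)(F)[CH2:9][C:1](c1cc(F)cc(F)c1)=[CH2:7])=[CH2:8]`

Start with the ring of the reacting atoms at the saddle point: six atoms, B2, N5, C8, C7, C1 and C9, arranged as a boat. The drawn reaction is `C[N+:5]([B-:2](F)(F)[CH2:9][C:1](c1cc(F)cc(F)c1)=[CH2:7])=[CH2:8]>>C[N:5]([B:2](F)F)[CH2:8][CH2:7][C:1](c1cc(F)cc(F)c1)=[CH2:9]`. The step drawn here, read from left to right, is a transfer of the allyl group from boron to the imine carbon within the adduct of an allylborane with an imine, over a ring of six, giving an aminoborane.

Take the reactant. The boron atom B2 carries a formal negative charge and bears two fluorines, the carbon C9 and the nitrogen N5. N5 carries the formal positive charge, bears a methyl group and is double-bonded to C8, a methylene carbon. C9 is a methylene as well, joined to C1. C1 is the branching carbon of the allyl unit: it bears the aryl group, a phenyl ring with fluorine at both meta positions, and a double bond to the terminal methylene C7. C7 and C8 are the pair to watch, with no bond between them as drawn. C9-B2 is the one link that ties the allyl unit to boron.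

Now the changes. C7-C8 forms, joining the terminal methylene of the allyl unit to the methylene carbon on nitrogen. C9-B2 breaks. C1-C9 rises to a double bond, and C7-C1 drops to a single bond. N5-C8 drops to a single bond as well. New in the product are a saturated two-carbon link from N5 to C1 through C8 and C7, a terminal methylene C9 on C1, and a boron B2 with three neighbours, two fluorines and N5. B2 and N5 are both neutral as drawn.

The two barriers are taken from the reactant at its lowest located minimum; one level serves throughout, B3LYP-D3(BJ)/def2-SVP, for geometries and harmonic frequencies too; free energies are for an ideal gas at 1 atm, 298.15 K; in this class one molecule passes through the saddle point. Zero-point energy, thermal enthalpy and entropy all change on the way up; the first two changes, and minus the temperature times the third, make the electronic barrier a free energy of activation. On this step a correction of +1.4 kcal/mol links the electronic barrier, 12.7 kcal/mol, to the barrier in free energy, 14.1 kcal/mol. Taken alone the entropy term amounts to +2.0 kcal/mol; with one molecule, translation is kept and rotation nearly so, and what changes is vibration. Four in five corrections among 192 counted steps of this class fall between +1.0 kcal/mol and +2.4 kcal/mol; the median is +1.6 kcal/mol; the step told here lies inside that range. Once 1.6 kcal/mol was added, the electronic barrier came within the margin, 0.8 kcal/mol, of the barrier in free energy in at least four of five counted steps; estimate a further step likewise. On this step the rule predicts 14.3 kcal/mol, the calculation finds 14.1 kcal/mol, 0.2 kcal/mol away, inside the margin.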